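Exam question: a chlorinated five-membered diene and an aldehyde can add to each other along four paths; how far have the new bonds come at each transition state, and which path has the lowest barrier?

All four paths start from the same two molecules, the diene `Cl[C:1]1=[CH:4]C[CH:2]=[CH:6]1` and the aldehyde `CC(=O)OC[CH:8]=[O:9]`. In the diene, chlorine stands on C1, C1 is double-bonded to C4, C2 is double-bonded to C6, C1 is joined to C6, and a methylene group links C4 and C2. C4 and C2 are the two ends of the diene. The aldehyde carries its acetoxymethyl group on C8, and its carbonyl group C8-O9 has to span those two ends.

There are two ways to pair the atoms. The meta paths, drawn for the exo member as `Cl[C:1]1=[CH:4]C[CH:2]=[CH:6]1.CC(=O)OC[CH:8]=[O:9]>>CC(=O)OC[C@@H:8]1[C@@H:4]2C[C@@H:2]([CH:6]=[C:1]2Cl)[O:9]1`, form C4-C8 and C2-O9. The para paths, drawn for the endo member as `Cl[C:1]1=[CH:4]C[CH:2]=[CH:6]1.CC(=O)OC[CH:8]=[O:9]>>CC(=O)OC[C@H:8]1[C@@H:2]2C[C@@H:4]([C:1](Cl)=[CH:6]2)[O:9]1`, form C2-C8 and C4-O9. Each pairing comes in an endo and an exo form, named by the acetoxymethyl group, and each form leads to its own product: `CC(=O)OC[C@H]1O[C@@H]2C=C(Cl)[C@H]1C2` for exo meta, `CC(=O)OC[C@@H]1O[C@@H]2C=C(Cl)[C@H]1C2` for endo meta, `CC(=O)OC[C@@H]1O[C@H]2C[C@@H]1C=C2Cl` for endo para and `CC(=O)OC[C@@H]1O[C@@H]2C[C@H]1C=C2Cl` for exo para.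

The four paths share the rest of the change. C8-O9 drops to a single bond, C4-C1 and C6-C2 each drop to a single bond, and C1-C6 rises to a double bond. The reacting atoms form a ring of six atoms at every transition state, and this ring survives in each product, bridged by the methylene group. In a meta product, the chlorinated C1 is bonded to the carbon that carries C8. In a para product, it is bonded to the carbon that carries O9.

How far has each new bond come at each saddle point? By bond order is meant the Wiberg bond order in the IAO basis, at B3LYP-D3(BJ)/def2-SVP.

Begin with the exo meta path. In the optimised structure, C4-C8 has covered 54% of the way to its product bond order at the transition state of the exo meta path, while C2-O9 has covered 32% of the way to its product bond order. This saddle point has a synchronicity of 0.75 at the transition state of the exo meta path.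

The endo meta path makes the same pair of bonds. Here C4-C8 has covered 53% of the way to its product bond order at the transition state of the endo meta path, and C2-O9 has covered 35% of the way to its product bond order. Its saddle point has a synchronicity of 0.79 at the transition state of the endo meta path.

Now the other pairing. On the endo para path, C2-C8 has covered 53% of the way to its product bond order at the transition state of the endo para path, and C4-O9 has covered 37% of the way to its product bond order. The structure has a synchronicity of 0.83 at the transition state of the endo para path.

The exo para path closes the same two bonds: C2-C8 has covered 52% of the way to its product bond order at the transition state of the exo para path, and C4-O9 has covered 37% of the way to its product bond order. Its saddle point has a synchronicity of 0.82 at the transition state of the exo para path.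

How high are the four barriers? The level is ωB97M-V/def2-TZVP//B3LYP-D3(BJ)/def2-SVP in the gas phase, the energies are given in electronic energy and a barrier is counted from the separated molecules, unless something else is named. In rising order of the barrier in electronic energy above the separated molecules at ωB97M-V/def2-TZVP//B3LYP-D3(BJ)/def2-SVP in the gas phase: the endo meta path, 16.5 kcal/mol; the exo meta path, 18.3 kcal/mol; the endo para path, 19.6 kcal/mol; the exo para path, 21.3 kcal/mol.

The series spans a range of 4.8 kcal/mol between the lowest and the highest value of the barrier in electronic energy above the separated molecules at ωB97M-V/def2-TZVP//B3LYP-D3(BJ)/def2-SVP in the gas phase in the series. Within the meta pair, the barrier in electronic energy above the separated molecules at ωB97M-V/def2-TZVP//B3LYP-D3(BJ)/def2-SVP in the gas phase of the exo meta path lies 1.8 kcal/mol above that of the endo meta path. The endo meta path is favoured over the exo meta path, of the paths computed. Across the two pairings, the barrier in electronic energy above the separated molecules at ωB97M-V/def2-TZVP//B3LYP-D3(BJ)/def2-SVP in the gas phase of the endo meta path lies 3.1 kcal/mol below that of the endo para path, and the barrier in electronic energy above the separated molecules at ωB97M-V/def2-TZVP//B3LYP-D3(BJ)/def2-SVP in the gas phase of the endo meta path lies 4.8 kcal/mol below that of the exo para path.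

Now the reaction energies. In rising order of the reaction energy in electronic energy between the separate, relaxed molecules of the two sides at ωB97M-V/def2-TZVP//B3LYP-D3(BJ)/def2-SVP in the gas phase: the endo meta path, -14.3 kcal/mol, and the endo para path, -14.3 kcal/mol, and the exo meta path, -14.1 kcal/mol, and the exo para path, -13.4 kcal/mol, about the same.

Where do the saddle points stand on their paths? The calculation finds that the transition state is central in all four paths.

Which of the two new bonds has come further on the meta paths? At the transition state of the endo meta path, C2-O9 is less advanced than C4-C8, and at the transition state of the exo meta path, C2-O9 is less advanced than C4-C8.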